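Read as drawn, the two partners differ in how their reacting ends are dressed. In the diazo compound `C[CH:6]=[N+:2]=[N-:3]` the carbon C6 carries one methyl group and one hydrogen, the central nitrogen N2 bears the formal positive charge, and the terminal nitrogen N3 bears the formal negative charge and has no substituent at all. In the alkene `C[C:5](C)=[CH2:7]` the carbon C5 carries two methyl groups, while C7 is a plain methylene end. The dipole can meet the alkene in two orientations, and each closes a ring of five atoms with a nitrogen-nitrogen double bond.

The fork is a matter of which end meets which. On the substituted carbon at nitrogen path, C6-C7 forms and N3-C5 forms, giving `C[C@@H:6]1[CH2:7][C:5](C)(C)[N:3]=[N:2]1`. On the substituted carbon at carbon path, C6-C5 forms and N3-C7 forms, giving `C[C@@H]1N=NCC1(C)C`. In both, the reacting atoms form a ring of five atoms at the transition state.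

The forecaster reasoned that C6 is the nucleophilic terminus of the dipole and that N3 is the end that takes up electron density. It reasoned that the two methyl groups on C5 would leave the methylene end C7 as the electrophilic carbon of the alkene. A pairing of C6 with C7 and of N3 with C5 should then be the natural one. The forecaster argued that in the rival orientation the methyl-bearing C6 would have to approach the dimethyl-bearing C5, with three methyl groups gathered about one new bond. The forecaster expected that the substituted carbon at nitrogen path would have the lower barrier, and it expected a clear gap, with the larger share of it assigned to the avoided gathering of methyl groups.

As a convention for the energies, what follows is electronic energy at ωB97M-V/def2-TZVP on geometries from B3LYP-D3(BJ)/def2-SVP in the gas phase wherever nothing else is named, with each barrier counted from the separated molecules. On the two barriers, the blind forecast that the substituted carbon at nitrogen path would have the lower barrier holds: the barrier in electronic energy above the separated molecules at ωB97M-V/def2-TZVP//B3LYP-D3(BJ)/def2-SVP in the gas phase on the substituted carbon at carbon path, 18.6 kcal/mol, is higher than that on the substituted carbon at nitrogen path, 15.8 kcal/mol. The blind forecast of 4.0 kcal/mol for the gap by which the substituted carbon at nitrogen path would lie below the other, both barriers taken in electronic energy above the separated molecules at ωB97M-V/def2-TZVP//B3LYP-D3(BJ)/def2-SVP in the gas phase, came out 1.2 kcal/mol too large, which counts as a hit.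

The geometries of the two saddle points come next. The optimised structure of the one orientation has C6-C7 at 2.25 Å and N3-C5 at 2.32 Å at the transition state of the substituted carbon at nitrogen path. Its counterpart shows C6-C5 at 2.29 Å and N3-C7 at 2.24 Å at the transition state of the substituted carbon at carbon path. For what follows on bonds and charges, charges are IAO charges and bond orders are Wiberg bond orders in the IAO basis, at B3LYP-D3(BJ)/def2-SVP. In terms of bond progress, at the transition state of the substituted carbon at carbon path, C6-C5 and N3-C7 are about equally far along. As to position along the reaction coordinate, the transition state is early in both paths.

The charges on the two dipole termini can be set side by side across the paths. At the carbon terminus, the charge on C6 at the transition state of the substituted carbon at carbon path, -0.13 e, and that at the transition state of the substituted carbon at nitrogen path, -0.12 e, are about the same. At the nitrogen terminus, the charge on N3 at the transition state of the substituted carbon at carbon path, -0.10 e, is more positive than that at the transition state of the substituted carbon at nitrogen path, -0.13 e.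

The product side deserves a glance as well: the reaction energy in electronic energy between the separate, relaxed molecules of the two sides at ωB97M-V/def2-TZVP//B3LYP-D3(BJ)/def2-SVP in the gas phase on the substituted carbon at carbon path, -38.9 kcal/mol, is higher than that on the substituted carbon at nitrogen path, -42.5 kcal/mol. At the level of the geometries themselves, the barrier in electronic energy above the separated molecules at B3LYP-D3(BJ)/def2-SVP in the gas phase on the substituted carbon at carbon path, 14.9 kcal/mol, is higher than that on the substituted carbon at nitrogen path, 12.2 kcal/mol.

That leaves the verdict of the calculation on the fork. In the computed barriers, the barrier in electronic energy above the separated molecules at ωB97M-V/def2-TZVP//B3LYP-D3(BJ)/def2-SVP in the gas phase of the substituted carbon at nitrogen path lies 2.8 kcal/mol below that of the substituted carbon at carbon path. Within these limits, the substituted carbon at nitrogen path is favoured over the substituted carbon at carbon path, of the paths computed.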